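Student: Which bonds change when the substrate meets the cyclohexyl nitrile oxide, and how high is the barrier for this step?

Tutor: Begin with the bonds to be made, labelled in this drawing: `C(C(=O)Nc1cccc(Sc2c(nc(N3CCN(CC3)C)nc2OC)OC)c1)[CH:9]=[CH2:8].[N+:7]([O-:1])#[C:5]C1CCCCC1>>C(Nc1cc(ccc1)Sc1c(OC)nc(nc1OC)N1CCN(CC1)C)(C[C@@H:9]1[CH2:8][C:5](=[N:7][O:1]1)C1CCCCC1)=O`. C8-C5 forms and C9-O1 forms. C8-C9 falls to a single bond, and C5-N7 passes from triple to double. As drawn, the step is a cycloaddition of a nitrile oxide to a terminal alkene.

Now read the neighbours of those atoms. C8 is the terminal methylene carbon of the alkene and carries only hydrogens. C9 carries one hydrogen and the methylene group that links it to the amide carbonyl. C5 bears the cyclohexyl ring, and O1 carries the formal negative charge, next to the positively charged N7. The product holds a five-membered ring with one nitrogen and one oxygen in it.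

What is open? How far has each new bond come at the saddle point, and which partner gives up electrons there? Behind the energies and geometries stands OrbMol v2 (a neural network potential). The potential stands in for ωB97M-V with def2-TZVPD. Energies and geometries both carry a correction from a small network taught on similar steps at the potential's target DFT level.

Take the distances. The transition state shows lengths of 2.16 Å for C8-C5 and 2.32 Å for C9-O1. The product has a C8-C5 distance of 1.51 Å at the product end of the path and a C9-O1 distance of 1.45 Å at the product end of the path.

On bonding, Wiberg bond orders and charges come from GFN2-xTB. The forming bonds have a C8-C5 bond order of 0.27 at the transition state and a C9-O1 bond order of 0.18. Inside each partner, the same structure carries a C8-C9 bond order of 1.69, a C5-N7 bond order of 2.12 and an N7-O1 bond order of 1.32.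

And the electrons? In the calculation, the substrate has given up electron density at the saddle point, and the cyclohexyl nitrile oxide has taken up electron density at the saddle point.

How high does the barrier lie, then? A word on energies: barriers are counted from the complex of the two partners, in gas-phase electronic energy. This step has a barrier of 17.8 kcal/mol. The barrier is counted from one arrangement and conformer of the partners, and a lower one may exist.

Where does it finish? The calculation places the step at a reaction energy that comes to -42.7 kcal/mol, between the minima at either end. Not drawn is a hydrogen bond at all three points, from a hydrogen on nitrogen to O1.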